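`COC(=O)[c:7]1[n:9][n:6][n:4](C(OC)OC)[n:5]1`

Groups on the structure, for my own later reference. C7 carries a methyl ester: the carbonyl carbon is bonded straight to C7, and it also holds a doubly bonded oxygen and a methoxy oxygen. N4 carries a dimethoxymethyl group: one carbon bonded to N4, to two methoxy oxygens and to one hydrogen. N5 sits between C7 and N4 and bears no substituent. N6 and N9 bear none either. With labels on the atoms that matter, the whole step is `COC(=O)[c:7]1[n:9][n:6][n:4](C(OC)OC)[n:5]1>>COC(=O)[C:7]#[N+:5][N-:4]C(OC)OC.[N:9]#[N:6]`. The step drawn here, read from left to right, is a loss of dinitrogen from a 2,5-disubstituted tetrazole to a nitrile imine.

Now the account, straight from the drawing. The reactant `COC(=O)[c:7]1[n:9][n:6][n:4](C(OC)OC)[n:5]1` has a five-membered ring of one carbon and four nitrogens; walking round it goes C7, N9, N6, N4, N5 and back to C7. Two bonds break: C7-N9 and N4-N6. These two share no atom. N9 and N6 are bonded to each other, and cutting those two bonds frees exactly that pair of atoms as dinitrogen, `[N:9]#[N:6]`. There, N6-N9 is drawn as a triple bond.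

What remains is an open chain of three atoms, C7, N5 and N4, drawn as `COC(=O)[C:7]#[N+:5][N-:4]C(OC)OC`. In that chain, C7-N5 is drawn as a triple bond. N5 has a formal positive charge and N4 a formal negative charge. The ester group is still on C7, and the dimethoxymethyl group is still on N4. Neither group has any bond drawn differently from the reactant. C7 now has two neighbours, the ester carbon and N5. N4 also has two neighbours, N5 and the carbon of the dimethoxymethyl group. No bond is drawn between atoms that were unbonded in the reactant: every change sits in the ring bonds. One molecule goes in and two come out.

A bond's progress is the share made of its change in Wiberg bond order from end to end of the path; the energies, electronic, in the gas phase, at B3LYP-D3(BJ)/def2-SVP, count from the minimum at the reactant end of the path. This step's barrier is 38.8 kcal/mol and its reaction energy +17.5 kcal/mol. The saddle point in numbers: C7-N9 1.79 Å (bond order 0.50) and N4-N6 2.33 Å (bond order 0.23). 73%: so far, on the mean, the two breaking bonds have come at the saddle point; over 328 steps of the class, computed alike, the median is 68%, and the middle eight tenths run from 67% to 71%: this step lies over the upper end of that span. Halved at the median of their reaction energies, +20.2 kcal/mol, these steps show a median of 68% at the saddle points of the less uphill half and of 68% in the other half: within a point of each other: in this class the two halves do not part; this step is of the less uphill half. Three classes computed alike, in the order of their median reaction energies, each with that median and with the median of how far the bonds have come at its saddle points: an uncatalysed four-centre hydrosilylation of a carbonyl group, 44 steps: -36.5 kcal/mol, 42%; a hetero-Diels-Alder reaction of a diene with a heterodienophile, 617 steps: -15.4 kcal/mol, 43%; this step's class, 328 steps: +20.2 kcal/mol, 68%. Eight of ten or more of the steps of this step's class keep within 3 points of its median; allow for as much on a next step of the class.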